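At the reactant end of the path, every bond stands as drawn in the two partners `[O-][N+]#CCl` and `CCC(=O)C(C)(C)C`. With labels on the reacting atoms, the whole step reads `Cl[C:8]#[N+:7][O-:4].CC[C:3](C(C)(C)C)=[O:2]>>CC[C@:3]1(C(C)(C)C)[O:4][N:7]=[C:8](Cl)[O:2]1`. In the chlorine-bearing partner, C8 holds the chlorine and is joined to N7 by a triple bond. N7 carries a positive formal charge and is joined by a single bond to O4, which carries a negative formal charge. The other partner is a ketone: its C3 holds an ethyl group and a tert-butyl group, and a double bond joins C3 to O2.

The step drawn here, read from left to right, is a 1,3-dipolar cycloaddition of a nitrile oxide to a carbonyl group.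

The chain C8, N7, O4 has C8 and O4 as its terminal atoms, and these meet the two atoms of the carbonyl group. The drawing pairs C8 with O2 and O4 with C3. Two bonds form, C8-O2 and O4-C3. They close a ring of five atoms, running C3, O4, N7, C8, O2 and back to C3, in the product `CC[C@:3]1(C(C)(C)C)[O:4][N:7]=[C:8](Cl)[O:2]1`. In that ring, O2-C3 drops to a single bond, C8-N7 is drawn as a double bond, and the chlorine stays on C8. C3 now holds four different groups, the ethyl group, the tert-butyl group, O2 and O4, so it is a stereocentre.

Unless something else is named, an energy here is an electronic energy at B3LYP-D3(BJ)/def2-SVP in the gas phase and a barrier is counted from the complex of the two partners. The charges are IAO charges and the bond orders are of Wiberg's kind, in the IAO basis. Along the path the bonds change in one stage.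

Where on the path does the transition state lie? The transition state comes at 35% of the stretch of the path in which the bonds change. How high does it stand? The calculation finds a barrier that comes to 14.5 kcal/mol above the complex of the two partners, in electronic energy at B3LYP-D3(BJ)/def2-SVP in the gas phase. Beside it stands a barrier that comes to 15.0 kcal/mol above the complex of the two partners, in electronic energy at ωB97M-V/def2-TZVP//B3LYP-D3(BJ)/def2-SVP in the gas phase. How far have the bond changes come at the transition state? Judged by how far the bond changes have come at the transition state, 27% on average (under 40% early, over 60% late), the transition state is early; the per cent of the stretch says where it lies on the way, which is another measure.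

The atoms to watch along the path are the pairs C8 with O2 and O4 with C3. In the calculation, once 49% of the stretch of the path in which the bonds change lies behind, the electronic energy at B3LYP-D3(BJ)/def2-SVP in the gas phase has come to 11.6 kcal/mol above the complex of the two partners; C8-O2 measures 1.79 Å (bond order 0.51), O4-C3 measures 2.12 Å (0.38). C8-O2 and O4-C3 are again the bonds to look at further on. On the computed path, once 100% of that stretch lies behind, the energy has come to -26.6 kcal/mol; C8-O2 measures 1.37 Å (bond order 1.03), O4-C3 measures 1.57 Å (0.84). From the point at 100% of that stretch the energy has 5.7 kcal/mol yet to fall to the minimum at the product end of the path. The computed step has a reaction energy of -32.3 kcal/mol between the minima at the two ends of the path, in electronic energy at B3LYP-D3(BJ)/def2-SVP in the gas phase. B3LYP-D3(BJ)/def2-SVP puts this step's reaction energy too high: on the same geometries ωB97M-V/def2-TZVP gives -42.5 kcal/mol.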